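What could the forecaster see? Only the drawn structures, the list of changing bonds, the shape of the saddle point and the question. No number of any kind. I start from the same place.

The reactant is `C=CCOc1ccc(F)cc1`. The product is `C=CC[C@@H]1C=C(F)C=CC1=O`. With labels the whole step is `F[c:4]1cc[c:2]([O:3][CH2:7][CH:10]=[CH2:11])[cH:8][cH:1]1>>F[C:4]1=[CH:1][C@@H:8]([CH2:11][CH:10]=[CH2:7])[C:2](=[O:3])C=C1`. I read it slowly. O3 hangs on the ring carbon C2. O3 also carries the allyl chain, which runs C7, C10, C11. C8 is the ring carbon next to C2. The fluorine stands on C4, across the ring from C2.

What must happen? O3-C7 breaks. C8-C11 forms. C2-O3 rises to a double bond. Inside the chain, C7-C10 rises to a double bond and C10-C11 drops to a single bond. Six atoms take part: O3, C7, C10, C11, C8, C2. They make a ring of six at the saddle point, and its shape is a boat.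

Now the forecast. The forecaster reasoned that the ring pays for giving up its delocalised bonding, and it reasoned that this payment makes up the main cost of the step. It thought the boat shape should cost something extra on top of a chair arrangement. The fluorine was expected to change the climb only slightly. Those parts were put together into one guessed barrier.

On geometry, the forecaster argued that the oxygen on its way to a carbonyl would support some separation of charge. The breaking bond should therefore be stretched and the forming bond should still be long. It guessed the forming bond to be the longer of the two, since the boat was thought to hold the allyl fragment further out. On position, the forecaster judged the breaking to be advanced and the forming to be behind. It concluded that the saddle point should sit centrally on the path.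

Now the calculation. I take geometry before anything else. The saddle point shows lengths of 2.27 Å for C8-C11 and 2.23 Å for O3-C7 at the transition state. For scale, the ends of the path give O3-C7 at 1.42 Å at the reactant end of the path and C8-C11 at 1.56 Å at the product end of the path. The saddle point has a single imaginary frequency of 339i cm-1.

How far has each bond gone? I need a convention: bond orders are Wiberg bond orders in the IAO basis and charges are IAO charges, at B3LYP-D3(BJ)/def2-SVP. The calculation gives O3-C7 with a bond order of 0.24 at the transition state and C8-C11 with a bond order of 0.34. In terms of progress, O3-C7 has made 75% of its change in bond order. By the same count, C8-C11 has made 36% of its change in bond order. As for the sequence, along the path C8-C11 lags behind O3-C7. For the pair as a whole, on average the two forming and breaking bonds stand at 56% of their change in bond order at the transition state. The path has a single stage.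

What does the oxygen do meanwhile? The calculation puts a charge of -0.33 e on O3 at the reactant end of the path and a charge of -0.45 e on O3 at the transition state. The carbonyl in the making appears as C2-O3 with a bond order of 1.48.

Now the energy. One convention again: barriers are counted from the reactant at its lowest located minimum; unless something else is named they are given in electronic energy, in the gas phase, at ωB97M-V/def2-TZVP//B3LYP-D3(BJ)/def2-SVP. The calculation gives a 45.4 kcal/mol barrier in electronic energy above the reactant at its lowest located minimum at ωB97M-V/def2-TZVP//B3LYP-D3(BJ)/def2-SVP in the gas phase. For the two sides of the step it gives a reaction energy of 9.4 kcal/mol in electronic energy between the separate, relaxed molecules of the two sides at ωB97M-V/def2-TZVP//B3LYP-D3(BJ)/def2-SVP in the gas phase.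

I go through the guesses one at a time. On the forming bond: the blind forecast of 2.30 Å for C8-C11 at the transition state came out 0.03 Å too long, which counts as a hit. On the breaking bond: the forecast of 2.15 Å for O3-C7 came out 0.08 Å too short, which counts as a hit. On where the saddle point lies: the blind forecast that the transition state would be central holds: the transition state is central. On the height of the climb: the blind forecast of 36.0 kcal/mol for the barrier in electronic energy above the reactant at its lowest located minimum at ωB97M-V/def2-TZVP//B3LYP-D3(BJ)/def2-SVP in the gas phase came out 9.4 kcal/mol too low.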